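On the board we have `C/[CH:8]=[CH:1]\[CH2:2][O:5]/[CH:6]=[CH:4]/Oc1ccccc1>>C[C@@H:8]([CH:1]=[CH2:2])[C@@H:4](Oc1ccccc1)[CH:6]=[O:5]`, and we look at what hangs on the reacting atoms. C4 carries a phenoxy group and C8 carries a methyl group. O5 links C6 to C2, and the methyl group and C2 are drawn cis across C1-C8. As drawn, from left to right, this step is a Claisen-type [3,3]-sigmatropic rearrangement of an allyl vinyl or allyl aryl ether, sulfide or amine. C4-C8 forms and O5-C2 breaks. C6-O5 rises to a double bond and C2-C1 gains double-bond character. C4-C6 and C1-C8 drop to single bonds. The saddle point we are after is a boat, with the reacting atoms in a ring of six.

How high should it lie? The forecaster reasoned that the phenoxy oxygen should somewhat stabilise the transition state by donating into the vinyl fragment. The forecaster expected the boat to cost less than usual, with the methyl group sitting away from the ring. Eclipsing and a flagpole contact at C6 should still penalise the boat. The forecaster expected a barrier somewhat above that of an unsubstituted chair. For the overall energy, the forecaster reasoned that trading a carbon-carbon pi bond and a carbon-oxygen single bond for a carbon-oxygen pi bond and a carbon-carbon single bond should be strongly downhill. It expected lost conjugation at the vinyl ether oxygen and the two adjacent tertiary centres to temper that slightly. It also expected some help from the oxygen next to the aldehyde.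

Now we fix our convention. Here the level is ωB97M-V/def2-TZVP//B3LYP-D3(BJ)/def2-SVP in the gas phase, energies are told in electronic energy and a barrier is measured from the reactant at its lowest located minimum, save where something else is named. The calculation gives a barrier of 36.8 kcal/mol above the reactant at its lowest located minimum, in electronic energy at ωB97M-V/def2-TZVP//B3LYP-D3(BJ)/def2-SVP in the gas phase. The blind forecast of 33.0 kcal/mol for the barrier in electronic energy above the reactant at its lowest located minimum at ωB97M-V/def2-TZVP//B3LYP-D3(BJ)/def2-SVP in the gas phase came out 3.8 kcal/mol too low.

We can now walk through the kinds of energy on this one saddle point. The zero-point term gives a barrier of 35.0 kcal/mol above the reactant at its lowest located minimum, in electronic energy with zero-point energy at ωB97M-V/def2-TZVP//B3LYP-D3(BJ)/def2-SVP in the gas phase. For enthalpy we write a barrier of 34.6 kcal/mol above the reactant at its lowest located minimum, in enthalpy at ωB97M-V/def2-TZVP//B3LYP-D3(BJ)/def2-SVP in the gas phase. The free energy of activation is the gap in free energy between the transition state and the reactant, the quantity that enters the rate of the step. Here we find a barrier of 36.7 kcal/mol above the reactant at its lowest located minimum, in free energy (harmonic, 1 atm) at ωB97M-V/def2-TZVP//B3LYP-D3(BJ)/def2-SVP in the gas phase. Treating the low modes differently brings a barrier of 35.8 kcal/mol above the reactant at its lowest located minimum, in free energy (low modes after Grimme, 1 atm) at ωB97M-V/def2-TZVP//B3LYP-D3(BJ)/def2-SVP in the gas phase. Changing the standard state gives a barrier of 36.7 kcal/mol above the reactant at its lowest located minimum, in free energy (harmonic, 1 M) at ωB97M-V/def2-TZVP//B3LYP-D3(BJ)/def2-SVP in the gas phase and a barrier of 35.8 kcal/mol above the reactant at its lowest located minimum, in free energy (low modes after Grimme, 1 M) at ωB97M-V/def2-TZVP//B3LYP-D3(BJ)/def2-SVP in the gas phase.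

We also have a second starting point, the minimum at which the path itself begins. From there we write a barrier of 35.3 kcal/mol above the minimum at the reactant end of the path, in electronic energy at ωB97M-V/def2-TZVP//B3LYP-D3(BJ)/def2-SVP in the gas phase.

Where does the step lead? The step has a reaction energy that comes to -19.4 kcal/mol between the reactant and the product, each at its lowest located minimum, in electronic energy at ωB97M-V/def2-TZVP//B3LYP-D3(BJ)/def2-SVP in the gas phase. The blind forecast of -17.0 kcal/mol for the reaction energy in electronic energy between the reactant and the product, each at its lowest located minimum at ωB97M-V/def2-TZVP//B3LYP-D3(BJ)/def2-SVP in the gas phase came out 2.4 kcal/mol too high. The path has a reaction energy that comes to -20.1 kcal/mol between the minima at the two ends of the path, in electronic energy at ωB97M-V/def2-TZVP//B3LYP-D3(BJ)/def2-SVP in the gas phase. We also note a reaction energy that comes to -17.5 kcal/mol between the minima at the two ends of the path, in electronic energy at B3LYP-D3(BJ)/def2-SVP in the gas phase.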